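Start with what you can read off the drawing. Here are the two reactants: the cyclopentyl member, `O=C1C=C(C2CCCC2)OC1=O`, and the difluoromethyl member, `O=C1C=C(C(F)F)OC1=O`. Each is a five-membered ring with carbonyl groups on two neighbouring ring atoms. What happens to such a ring? The reaction as drawn for the cyclopentyl member is `C1CCC([C:7]2=[CH:6][C:9](=[O:10])[C:2](=[O:3])[O:1]2)C1>>C1CCC([C:7]([CH:6]=[C:9]=[O:10])=[O:1])C1.[C-:2]#[O+:3]`. O1-C2 and C2-C9 break, and C2 leaves with O3 as carbon monoxide. O1-C7 and C9-C6 rise to double bonds, C2-O3 rises to a triple bond, and C6-C7 drops to a single bond. The same bonds change in the difluoromethyl member.

Where does the varied group sit? It stands on C7. C7 is in neither breaking bond, but it is bonded to O1, one end of O1-C2.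

What would you expect from these structures? The forecaster pictured partial positive charge building on C7 in the transition state. The forecaster reasoned that a cyclopentyl group would stabilise this charge by donating electron density. It reasoned that the two fluorines would withdraw electron density and make that charge costlier. The forecaster expected the cyclopentyl member to have the lower barrier, and it guessed a definite size for the gap.

Barriers are counted from the reactant at its lowest located minimum; unless something else is named they are given in electronic energy, in the gas phase, at ωB97M-V/def2-TZVP//B3LYP-D3(BJ)/def2-SVP. On the order of the two members, the blind forecast that the cyclopentyl member would have the lower barrier does not hold: the barrier in electronic energy above the reactant at its lowest located minimum at ωB97M-V/def2-TZVP//B3LYP-D3(BJ)/def2-SVP in the gas phase for the difluoromethyl member, 24.6 kcal/mol, is lower than that for the cyclopentyl member, 28.3 kcal/mol. How big is the gap? The barrier in electronic energy above the reactant at its lowest located minimum at ωB97M-V/def2-TZVP//B3LYP-D3(BJ)/def2-SVP in the gas phase of the cyclopentyl member lies 3.7 kcal/mol above that of the difluoromethyl member. The blind forecast of 2.5 kcal/mol for the gap by which the cyclopentyl member would lie below the other, both barriers taken in electronic energy above the reactant at its lowest located minimum at ωB97M-V/def2-TZVP//B3LYP-D3(BJ)/def2-SVP in the gas phase, came out 6.2 kcal/mol too large.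

Now turn to the two transition states. The bond orders are of Wiberg's kind, in the IAO basis, at B3LYP-D3(BJ)/def2-SVP. Remember that C7 is bonded to O1. Which bond do you check, then? You check O1-C2, set against C2-C9. At the transition state of the difluoromethyl member, O1-C2 is further along than C2-C9, and O1-C2 is further along than C2-C9 at the transition state of the cyclopentyl member. Set the two members side by side, and the two members are about the same in the mean share of their change in bond order that the two breaking bonds have made, the share of its change in bond order that O1-C2 has made, the share of its change in bond order that C2-C9 has made and the synchronicity, all at the transition state. What about the position of the saddle point on the path? The transition state is late in both members.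

Where does the step end? The reaction energy in electronic energy between the separate, relaxed molecules of the two sides at ωB97M-V/def2-TZVP//B3LYP-D3(BJ)/def2-SVP in the gas phase for the difluoromethyl member, 9.9 kcal/mol, is lower than that for the cyclopentyl member, 14.1 kcal/mol. Finally, the barrier in electronic energy above the reactant at its lowest located minimum at B3LYP-D3(BJ)/def2-SVP in the gas phase for the cyclopentyl member, 28.0 kcal/mol, is higher than that for the difluoromethyl member, 23.9 kcal/mol.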